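I begin with what the forecaster could see. It had the structures, the bonds that change, the level and the medium. It had no number from the calculation. I take the same drawing: `[C@H]1([C@@H]([N:1]2CC[C@H](NC(=O)c3ccc(Cl)cc3)C2)CCC1)C.[Cl:5][CH2:8]C(NC)=O>>CNC(=O)[CH2:8][N@+:1]1([C@H]2CCC[C@@H]2C)CC[C@H](NC(=O)c2ccc(Cl)cc2)C1.[Cl-:5]`.

I read it atom by atom. In the substrate, N1 is bonded to three carbons. Two lie in its ring. The third belongs to a cyclopentane ring that bears a methyl group. In the chloroacetamide, C8 carries Cl5 and stands next to the amide carbonyl. Now the changes. N1-C8 forms. C8-Cl5 breaks. Two neutral molecules stand on the left. An ammonium cation and a chloride anion stand on the right. The step is a substitution of halide by a tertiary amine.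

Now I retell the forecast. The forecaster reasoned that separating charge between two neutral molecules would cost energy. The forecaster thought that the neighbouring carbonyl should make attack at C8 easier. It reasoned that amide hydrogens could reach toward the departing chloride. Such contacts should ease the charge on that chloride. The forecaster judged that the cyclopentyl group would hinder the approach of N1. That group was also expected to keep the forming bond long. The forecaster reasoned that bringing two molecules into one ordered structure should add free energy. It expected C8-Cl5 to be stretched past its normal length. It expected N1-C8 to remain longer than the final bond.

I commit to that record and turn to the calculation. The source of structures and energies is OrbMol v2, which is a neural network potential. Values are gas-phase free energy (low modes treated after Grimme, 1 atm and 298 K), counted from the separate molecules, except where stated.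

How high is the step? I get a barrier of 38.9 kcal/mol. The blind forecast of 31.0 kcal/mol for the barrier came out 7.9 kcal/mol too low. The path started from a single initial conformer.

Next I look at the saddle point itself. Around C8 I find an angle N1-C8-Cl5 of 170° at the saddle point. Bond orders (Wiberg) and charges stem from GFN2-xTB. The two changing bonds show an N1-C8 bond order of 0.36 in the transition state and a C8-Cl5 bond order of 0.50. What about the charge on each molecule? The substrate has given up charge at the saddle point, and the chloroacetamide has taken up charge at the saddle point.

Now the lengths, one bond at a time. The forming bond comes out with N1-C8 measuring 2.05 Å in the transition structure. The forecast of 2.02 Å for N1-C8 proved 0.03 Å too short. The same pair of atoms shows N1-C8 of length 1.50 Å at the end of the path.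

I turn to the breaking bond. I begin with C8-Cl5 at 1.78 Å at the reactant end. Beside it I set a C8-Cl5 distance of 2.32 Å in the transition state. The guess of 2.38 Å for C8-Cl5 came out 0.06 Å too long. The potential approximates ωB97M-V/def2-TZVPD.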